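Notes to self on the ring opening `C=[C:6]1[CH:5]=[C:7]1[C:2](C)(C)C>>C=[C:6]=[C:7]=[CH:5][C:2](C)(C)C`.

The forecaster's first thought on seeing `C=[C:6]1[CH:5]=[C:7]1[C:2](C)(C)C` was that the three-membered ring with its exocyclic methylene group should open in one motion into the open cumulated chain of `C=[C:6]=[C:7]=[CH:5][C:2](C)(C)C`. The forecaster reasoned that cutting the ring bond by itself would leave C5 short of electrons. It reasoned that the tert-butyl carbon C2 would shift onto C5 in the same motion and fill that gap, and that C7 could then take up a second double bond to C6. The forecaster pictured C2 bridging C7 and C5 at the saddle point.

On the barrier, the forecaster expected a good deal of energy to be released on opening, which should pull the cost down. It also thought that an alkyl group would migrate less readily than hydrogen or aryl, and that coordinating a cleavage with a migration should keep the cost up. Its barrier guess was a balance of those two thoughts.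

On geometry, the forecaster expected the C2-C7 bond to be stretched while C2 was still partly attached. It reasoned that the ring bond C6-C5 should be the further along toward cleavage of the two, since the ring would open while the migrating group still hung on. For the position of the saddle point, the forecaster thought the energy release would pull it toward the reactant side and the advanced stretching would push it the other way, so it guessed central.

What the drawn structures say by themselves: C2-C5 forms, C2-C7 breaks, C6-C5 breaks. The reacting atoms C2, C5, C6 and C7 make up the four-membered ring of the transition state.

Now the calculation, starting with the migrating group. The optimised reactant has a C2-C7 distance of 1.49 Å at the reactant end of the path, and the saddle point has a C2-C7 distance of 1.87 Å at the transition state. On this bond, the forecast of 1.95 Å for C2-C7 was 0.08 Å too long, which counts as a hit. The new contact on the other side of the bridge shows a C2-C5 distance of 2.07 Å, on its way to a C2-C5 distance of 1.52 Å at the product end of the path.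

Next the ring bond. It starts from a C6-C5 distance of 1.44 Å at the reactant end of the path, and the calculation finds a C6-C5 distance of 2.61 Å at the transition state. The forecast of 2.05 Å for C6-C5 was 0.56 Å too short.

To ask how far each bond has come I need bond orders; by bond order is meant the Wiberg bond order in the IAO basis, by charge the IAO charge, at B3LYP-D3(BJ)/def2-SVP. At the saddle point C6-C5 stands at 86% of its change in bond order at the transition state, while C2-C7 stands at 48% of its change in bond order and C2-C5 stands at 33% of its change in bond order. Worth noting for the sequence: along the path C6-C5 changes before C2-C7, and along the path C6-C5 changes before C2-C5. As to the form of the path, the path runs in two stages through a single transition state, with no minimum between them. The cumulene bond is visible too, with a C7-C6 bond order of 1.80 at the transition state. Averaged over the set, the three forming and breaking bonds have made 56% of their change in bond order on average. Regarding where the saddle point lies, the blind forecast that the transition state would be central holds: the saddle point is central.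

Charges, for my own picture of C5: there is a charge of -0.15 e on C5 at the reactant end of the path and then a charge of -0.29 e on C5 at the transition state. The migrating carbon carries a charge of 0.05 e on C2 at the reactant end of the path and a charge of 0.14 e on C2 at the transition state.

Finally energies. Convention for these notes: energies are given in electronic energy at ωB97M-V/def2-TZVP//B3LYP-D3(BJ)/def2-SVP in the gas phase, unless something else is named, and a barrier is counted from the minimum at the reactant end of the path. The overall change is a reaction energy in electronic energy between the minima at the two ends of the path at ωB97M-V/def2-TZVP//B3LYP-D3(BJ)/def2-SVP in the gas phase that comes to -8.7 kcal/mol. The climb to the saddle point comes out as a barrier of 72.3 kcal/mol in electronic energy above the minimum at the reactant end of the path at ωB97M-V/def2-TZVP//B3LYP-D3(BJ)/def2-SVP in the gas phase. For the height, the blind forecast of 42.0 kcal/mol for the barrier in electronic energy above the minimum at the reactant end of the path at ωB97M-V/def2-TZVP//B3LYP-D3(BJ)/def2-SVP in the gas phase was 30.3 kcal/mol too low.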